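`[CH:4]#[N+:3][O-:5].FC(F)(F)[N:2]=[CH2:9]`

As drawn, the one substituent beyond hydrogen at any reacting atom is the trifluoromethyl group on N2: `[CH:4]#[N+:3][O-:5].FC(F)(F)[N:2]=[CH2:9]>>FC(F)(F)[N:2]1[CH:4]=[N:3][O:5][CH2:9]1`. The step drawn here, read from left to right, is a 1,3-dipolar cycloaddition of a nitrile oxide to an imine. The nitrile oxide, `[CH:4]#[N+:3][O-:5]`, is a chain of three atoms. C4 carries one hydrogen and stands at the carbon end, joined to N3 by a triple bond; N3 bears the formal positive charge, and O5, at the other end, bears the formal negative charge. This partner is neutral overall, through that pair of opposite formal charges. The imine, `FC(F)(F)[N:2]=[CH2:9]`, offers two reacting atoms. C9 is a methylene end with two hydrogens, joined by a double bond to N2, and N2 carries the trifluoromethyl group through that group's carbon, which holds three fluorine atoms and takes no part in the bond changes. Each end of the chain meets one atom of the imine: the carbon end C4 meets the nitrogen N2, and the oxygen end O5 meets the methylene carbon C9. Two bonds form, C4-N2 and O5-C9, and neither partner loses an atom. The triple bond C4-N3 becomes a double bond, and N2-C9 drops to a single bond. The product, `FC(F)(F)[N:2]1[CH:4]=[N:3][O:5][CH2:9]1`, holds a new five-membered ring closed by the two new bonds: N2 now bears three single bonds, to C4, to C9 and to the trifluoromethyl group; C4 keeps its hydrogen and has a double bond to N3; C9 keeps two hydrogens and stands between N2 and O5; and the formal charges on N3 and O5 are gone. The geometries come from B3LYP-D3(BJ)/def2-SVP; the barriers, electronic energies in the gas phase, count from the separated molecules. 13.4 kcal/mol at B3LYP/def2-SVP, 8.7 kcal/mol at B3LYP-D3(BJ)/def2-SVP: this step's barrier moves by -4.7 kcal/mol between the two. Eight of ten of the 50 steps of its class computed alike show a move between -9.2 kcal/mol and -5.6 kcal/mol, with a median of -7.6 kcal/mol: this step lies over the upper end of that span. A next step of this class computed alike: its barrier at B3LYP/def2-SVP plus the class's median, give or take 2.0 kcal/mol, is what to expect at B3LYP-D3(BJ)/def2-SVP: it held in eight of ten or more of these steps. This step's own sum, 5.8 kcal/mol, misses its barrier at B3LYP-D3(BJ)/def2-SVP by 2.9 kcal/mol: more than the allowance; without the median added the miss is 4.7 kcal/mol; this step is one of the 50 steps counted.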